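Which bonds have to be made and broken in the step `CN[C:9](=O)[CH2:5][C:7](=[O:6])[NH:2]N>>[O:6]=[C:7]=[CH2:5].CN[C:9](=O)[NH:2]N`, what sits at the reacting atoms, and what barrier does the calculation give for it? The bonds that change in this step: a carbon-nitrogen bond forms, a carbon-carbon bond breaks, a carbon-nitrogen bond breaks and a carbon-carbon single bond becomes a double bond; the members of its class, steps that start from one molecule, drawn from two public data sets and recomputed here, share this pattern. Of a structure only the changing bonds, and which of them have an atom in common, decide on membership; 10 non-hydrogen atoms is the largest member's size. N2-C9 has to be made; C5-C9 and N2-C7 have to be broken. The reactant `CN[C:9](=O)[CH2:5][C:7](=[O:6])[NH:2]N` is a single open chain built on three carbons, C9, C5 and C7, with a carbonyl group at each end of that run. C5 is the methylene carbon between the two carbonyl carbons and bears two hydrogens. C9 bears a carbonyl oxygen and a methylamino group, which gives a secondary amide at that end. C7 bears the carbonyl oxygen O6 and N2, and N2 in turn bears one hydrogen and an amino group, which gives a hydrazide at the other end. Along the chain, C7 and C5 lie between N2 and C9. At the saddle point N2, C7, C5 and C9 form a ring of four atoms, and O6 lies outside it. Two molecules come out. In ketene `[CH2:5]=[C:7]=[O:6]`, C5-C7 is a double bond and C5 is a terminal methylene. In the semicarbazide `CN[C:9](=O)[NH:2]N`, C9 now bears two nitrogens beside its carbonyl oxygen. The geometries come from B3LYP-D3(BJ)/def2-SVP; the barriers, electronic energies in the gas phase, count from the minimum at the reactant end of the path. -2.3 kcal/mol: by so much this step's barrier moves from B3LYP/def2-SVP, 73.1 kcal/mol, to B3LYP-D3(BJ)/def2-SVP, 70.8 kcal/mol. The class's own record, 419 steps computed alike: a median move of -0.5 kcal/mol, eight of ten from -1.5 kcal/mol to +0.1 kcal/mol: this step lies under the lower end of that span. In the median the class hardly moves, by -0.5 kcal/mol: what matters is the allowance; what carries over to a next step computed alike is the barrier at B3LYP/def2-SVP plus the class's median, with an allowance of 1.0 kcal/mol, as an estimate of the barrier at B3LYP-D3(BJ)/def2-SVP: in the class itself that held for eight of ten or more of the steps. With nothing added this step's barrier at B3LYP/def2-SVP lies 2.3 kcal/mol from the one at B3LYP-D3(BJ)/def2-SVP; the class's median brings it to 72.6 kcal/mol, which is 1.8 kcal/mol off: outside the allowance. This step is one of the 419 steps counted.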